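The ring of atoms in which the bonds change can be picked out of the reaction as drawn: `C/[N:6]=[N+:8](\C)[N-:4]C(=O)C(F)(F)F.Cl[C:3]#[CH:7]>>C[N:6]1[N:8](C)[N:4](C(=O)C(F)(F)F)[CH:7]=[C:3]1Cl`. As drawn, from left to right, this step is a 1,3-dipolar cycloaddition of an azimine to an alkyne. At the saddle point the reacting atoms N6, N8, N4, C7 and C3 form a ring of five atoms.

Three of these atoms are the nitrogens of the first molecule, which are linked in an open chain. N6 stands at one end of the chain and carries a methyl group. A double bond joins it to the central nitrogen, N8, which carries a second methyl group and has the formal positive charge. N4 stands at the other end of the chain and has the formal negative charge. It carries a trifluoroacetyl group, a carbonyl carbon with a trifluoromethyl group on it.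

The second molecule is chloroacetylene, an alkyne of two carbons. C3 carries the chlorine, C7 carries the hydrogen, and a triple bond joins them.

The two carbons of the alkyne bridge the two ends of the nitrogen chain. Two bonds form: N6-C3 and N4-C7. N6-N8 drops to a single bond, and C3-C7 goes from a triple bond to a double bond. The bonds to the methyl groups, the trifluoroacetyl group, the chlorine and the hydrogen stay as drawn.

What is new in the product is a five-membered ring of three nitrogens in a row and two carbons, drawn with no formal charges. The chlorine-bearing carbon is now bonded to the nitrogen with the methyl group at the end of the chain, and the carbon with the hydrogen is bonded to the nitrogen with the trifluoroacetyl group.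

Counted from the separated molecules; in this class two molecules meet at the saddle point; all at B3LYP-D3(BJ)/def2-SVP in the gas phase, the geometries and harmonic frequencies too. The energy that vibrations keep at absolute zero, the zero-point energy, differs between starting point and saddle point: that difference is added. This reaction's barrier: 6.3 kcal/mol in electronic energy, 7.0 kcal/mol with zero-point energy; the correction is +0.7 kcal/mol. 338 reactions of the class are counted: their median correction is +1.0 kcal/mol, and four of five run from +0.7 kcal/mol to +1.3 kcal/mol. Among these reactions a correction of +1.0 kcal/mol brought the electronic barrier to the one with zero-point energy, within a margin of 0.3 kcal/mol, in at least four cases in five. This reaction's own sum, 7.3 kcal/mol, misses the computed 7.0 kcal/mol by 0.3 kcal/mol: inside the margin.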